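Which bonds change in the step `[CH3:4][OH:8].N#Cc1ccc([C:6](C2CC2)=[O:1])cc1>>[CH2:4]=[O:8].N#Cc1ccc([C@H:6](C2CC2)[OH:1])cc1`, and how high is its barrier?

The ketone carbon C6 carries the double bond to O1 and two carbon substituents: a cyclopropyl group and a benzene ring with a cyano group para to C6. On the other partner, the one-carbon alcohol, C4 carries three hydrogens, H4 among them, and is bonded to O8, and O8 carries H8. The cyclopropyl ring has three carbon atoms and the benzene ring has six. Neither ring has a bond that changes, and the cyano group keeps its triple bond.

Now set the two sides as drawn against each other. C6 has three neighbours in the ketone and four in the product, the new one being the former H4. So H4-C6 forms and H4-C4 breaks: H4 passes from carbon to carbon. O1 has one neighbour in the ketone and two in the product, the new one being the former H8. So H8-O1 forms and O8-H8 breaks: H8 passes from oxygen to oxygen. What remains of the one-carbon alcohol is C4 with two hydrogens and O8 with none, and C4-O8 rises to a double bond, which gives formaldehyde. C6-O1 drops to a single bond, and O1 with H8 is the hydroxyl group of a secondary alcohol. C6 ends up with four different groups: the former H4, O1, the cyclopropyl group and the cyanophenyl ring. The product is drawn as one of its two mirror forms. Two bonds form and two break in this one step, and two others change their order: the one-carbon alcohol is oxidised and the ketone is reduced.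

How high is the saddle point that joins the two sides? Energies are electronic, at B3LYP-D3(BJ)/def2-SVP; the barrier is counted from the complex of the two partners; each number in a solvent rests on single points at the gas-phase geometries and is set against the gas phase; 0.5 kcal/mol or less counts as about the same. For this transfer of two hydrogens the calculation finds a barrier of 36.3 kcal/mol in the gas phase. In acetonitrile the conductor-like model lowers the barrier by 0.2 kcal/mol and SMD lowers it by 0.5 kcal/mol: both count as about the same as in the gas phase. In toluene the conductor-like model lowers the barrier by 0.1 kcal/mol and SMD lowers it by 0.1 kcal/mol: both count as about the same as in the gas phase. In the conductor-like model the barrier comes out about the same in acetonitrile and in toluene: 0.1 kcal/mol apart. The charges are IAO charges. The named atoms are C4 and O8 of the one-carbon alcohol, C6 and O1 of the ketone, and the hydrogens H4 and H8; at them H4-C6 and H8-O1 form, H4-C4 and O8-H8 break, C4-O8 rises to a double bond and C6-O1 drops to a single bond. The named atoms bear 0.31 e less charge, whatever its sign, at the transition state than at the reactant end of the path. Of every 100 steps computed alike whose named atoms bear over 0.10 e less charge, signs aside, at the transition state, acetonitrile in the conductor-like model lowers the barrier in 31, leaves it about the same in 35 and raises it in 34: this step is one of the 35 with about the same barrier; in SMD acetonitrile leaves this step's barrier about the same.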